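Take `C/N=[N+](\C)[N-]C(=O)C(F)(F)F` and `CC#COC`: which alkyne carbon ends up bonded to the nitrogen that carries the trifluoroacetyl group?

Start by reading the two partners with their atoms labelled. In `C/[N:8]=[N+:5](\C)[N-:3]C(=O)C(F)(F)F` three nitrogens stand in a chain. N8 carries a methyl group and is double-bonded to N5, N5 carries a second methyl group and the formal plus charge, and N3 carries the formal minus charge and the trifluoroacetyl group. In `CO[C:1]#[C:9]C` the triple bond joins C1, which bears the methoxy group, to C9, which bears a methyl group. The outer nitrogens N8 and N3 each have to pick up one alkyne carbon, and the ring that closes holds five atoms: N3, N5, N8 and the two carbons.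

That pairing can be done in two ways. Both use the same atoms and start from the same pair of molecules. On path 1, N8-C9 and N3-C1 form, as in `C/[N:8]=[N+:5](\C)[N-:3]C(=O)C(F)(F)F.CO[C:1]#[C:9]C>>CO[C:1]1=[C:9](C)[N:8](C)[N:5](C)[N:3]1C(=O)C(F)(F)F`. On path 2, N8-C1 and N3-C9 form, as in `C/[N:8]=[N+:5](\C)[N-:3]C(=O)C(F)(F)F.CO[C:1]#[C:9]C>>CO[C:1]1=[C:9](C)[N:3](C(=O)C(F)(F)F)[N:5](C)[N:8]1C`. In the same step, on either path, N8-N5 drops to a single bond and the triple bond C1-C9 becomes a double bond. The nitrogen N5 keeps its methyl group and stands in the middle of the three ring nitrogens on both paths. The two products are isomers: `CO[C:1]1=[C:9](C)[N:8](C)[N:5](C)[N:3]1C(=O)C(F)(F)F` has N3, with its trifluoroacetyl group, on the methoxy carbon C1, and `CO[C:1]1=[C:9](C)[N:3](C(=O)C(F)(F)F)[N:5](C)[N:8]1C` has N3 on the methyl-bearing carbon C9.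

For anyone planning to make one of these rings, three things are open. How far apart are the reacting atoms at each transition state? How high is each barrier? Where do the two transition states differ?

A note on terms: the bond orders are of Wiberg's kind, in the IAO basis and the charges are IAO charges, at B3LYP-D3(BJ)/def2-SVP.

Path 1 comes up for inspection now. Its reacting atoms form a ring of five atoms at the transition state, and of the two new contacts, N3-C1 at the transition state of path 1, 2.34 Å, is longer than N8-C9, 2.12 Å. Path 2 shows a ring of five reacting atoms as well, with the pairing swapped: N3-C9 at the transition state of path 2, 2.27 Å, is longer than N8-C1, 2.05 Å. And where on the way from the starting pair to the ring do these structures stand? The transition state is early in both paths.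

Now the heights. The level is ωB97M-V/def2-TZVP//B3LYP-D3(BJ)/def2-SVP in the gas phase and the energies are given in electronic energy, unless something else is named; a barrier is counted from the separated molecules. Side by side, the barrier in electronic energy above the separated molecules at ωB97M-V/def2-TZVP//B3LYP-D3(BJ)/def2-SVP in the gas phase on path 1, 12.6 kcal/mol, and that on path 2, 12.9 kcal/mol, are about the same. Expressed as a gap, the barrier in electronic energy above the separated molecules at ωB97M-V/def2-TZVP//B3LYP-D3(BJ)/def2-SVP in the gas phase of path 2 and that of path 1 lie 0.3 kcal/mol apart, which counts as about the same. On the question that opened this, path 1 and path 2 lie too close to name a winner.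

The two transition states can still be compared atom by atom. Start at N8, the methyl-bearing nitrogen at the end of the chain, which bonds to C9 on path 1 and to C1 on path 2. The charge on N8 at the transition state of path 1, -0.18 e, is more positive than that at the transition state of path 2, -0.21 e. Next comes N3, which bonds to C1 on path 1 and to C9 on path 2. The charge on N3 at the transition state of path 2, -0.25 e, is more positive than that at the transition state of path 1, -0.30 e. The carbon with the methoxy group is C1: path 1 has a charge of 0.15 e on C1 at the transition state of path 1, and path 2 has a charge of 0.13 e on C1 at the transition state of path 2. The carbon with the methyl group is C9: path 1 has a charge of -0.11 e on C9 at the transition state of path 1, and path 2 has a charge of -0.07 e on C9 at the transition state of path 2.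

What about the finished rings? The reaction energy in electronic energy between the separate, relaxed molecules of the two sides at ωB97M-V/def2-TZVP//B3LYP-D3(BJ)/def2-SVP in the gas phase on path 1, -68.9 kcal/mol, and that on path 2, -69.8 kcal/mol, are about the same. Last comes the same comparison of barriers from the geometry calculation itself: the barrier in electronic energy above the separated molecules at B3LYP-D3(BJ)/def2-SVP in the gas phase on path 1, 4.9 kcal/mol, and that on path 2, 5.4 kcal/mol, are about the same.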